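What the forecaster could see was the pair of drawn structures, the list of bonds that change, and the kind of calculation that was asked for; what it could not see was any energy, length or bond order. The reactant `C[C:2](=O)[CH:4](O)/[C:6](C)=[CH:7]\C` carries an acetyl group and a hydroxyl group on C4, and C4 is joined to C6, one end of a double bond whose other end is C7. The product `C[C:2](=O)[C:6]1(C)[CH:7](C)[CH:4]1O` has a three-membered ring made of C4, C6 and C7, and the acetyl carbon C2 now stands on C6. Read off the drawings, C4-C2 breaks, C2-C6 forms and C4-C7 forms, while C6-C7 drops to a single bond.

From these structures the forecaster reasoned that the acetyl group would walk from C4 to C6 while C4 closes onto C7. It reasoned that nothing ionic would assist such a shift, so the cost should lie above that of an ordinary sigmatropic shift. The forecaster thought that the carbonyl of the migrating group could take up electron density in a bridging arrangement. It thought that the hydroxyl group on C4 could push density toward the carbon that gives up its acetyl partner. The methyl groups on C6 and C7 were expected to steady positive character at those carbons. All three effects were expected to take something off the barrier. On the balance of the reaction, the forecaster argued that a pi bond would be traded for a sigma bond at the price of a small ring, so the two ends of the path should lie close in energy. From that it inferred that the saddle point would stand in the middle of the path. For the geometry, the forecaster pictured the acetyl carbon as a bridge between C4 and C6, with C2-C6 expected to be stretched. The ring closure between C4 and C7 was expected to be further along.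

The optimised saddle point, in which the reacting atoms form a ring of four atoms, has a single imaginary frequency of 403i cm-1. The ring-closing contact comes out as C4-C7 measuring 2.33 Å at the transition state. On this distance, the forecast of 2.10 Å for C4-C7 is 0.23 Å shorter than the calculated value. The bond that receives the acetyl group appears as C2-C6 measuring 1.53 Å, against C2-C6 measuring 1.51 Å at the product end of the path. The blind forecast of 2.20 Å for C2-C6 at the transition state is 0.67 Å longer than the calculated value. The bond that the acetyl group leaves is found as C4-C2 measuring 1.55 Å at the reactant end of the path and C4-C2 measuring 1.71 Å at the transition state.

How far each bond has come is a matter of bond orders, and here by bond order is meant the Wiberg bond order in the IAO basis, by charge the IAO charge, at B3LYP-D3(BJ)/def2-SVP. In the calculation, C2-C6 stands at 87% of its change in bond order at the transition state, whereas C4-C7 stands at 34% of its change in bond order and C4-C2 stands at 33% of its change in bond order. The forecast that the ring closure between C4 and C7 would be further along than C2-C6 does not hold. The former double bond is present as C6-C7 with a bond order of 1.34. For the motion at the saddle point itself, C4-C2 makes up 59% of the stretching of the three forming and breaking bonds in the imaginary mode, and C2-C6 makes up 6% of the stretching of the three forming and breaking bonds in the imaginary mode. Along the whole course the path runs in one stage, and along the path C2-C6 changes before C4-C7. Averaged over the bonds, the three forming and breaking bonds have made 51% of their change in bond order on average at the transition state. As to where the saddle point stands on the path, the blind forecast that the transition state would be central holds: this is a central transition state.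

There remain the energies, for which a convention is needed: energies are given in electronic energy at ωB97M-V/def2-TZVP//B3LYP-D3(BJ)/def2-SVP in the gas phase, unless something else is named, and a barrier is counted from the minimum at the reactant end of the path. The two ends of the path are separated by a 1.0 kcal/mol reaction energy in electronic energy between the minima at the two ends of the path at ωB97M-V/def2-TZVP//B3LYP-D3(BJ)/def2-SVP in the gas phase. The climb to the saddle point is computed as a barrier of 75.0 kcal/mol in electronic energy above the minimum at the reactant end of the path at ωB97M-V/def2-TZVP//B3LYP-D3(BJ)/def2-SVP in the gas phase. Concerning its height, the blind forecast of 42.0 kcal/mol for the barrier in electronic energy above the minimum at the reactant end of the path at ωB97M-V/def2-TZVP//B3LYP-D3(BJ)/def2-SVP in the gas phase lies 33.0 kcal/mol under the calculated value.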